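The reaction as drawn is `C/[N+:8]([CH2-:9])=[CH:3]\c1ccc(F)cc1.Cl[C:4]#[CH:7]>>C[N:8]1[CH2:9][CH:7]=[C:4](Cl)[C@H:3]1c1ccc(F)cc1`. The molecule `[CH2-:9]/[N+:8](C)=[CH:3]/c1ccc(F)cc1` carries the fluorophenyl ring on C3, a methyl group on N8 and two hydrogens on C9. Chlorine stands on C4 of `[CH:7]#[C:4]Cl`, and C7 bears a hydrogen. The second member has `[CH:7]#[C:4]SC` as its alkyne, with a methylthio group on C4 in place of chlorine. C3-C4 and C9-C7 form, so a ring of five atoms closes, and the one change sits on an atom that gains a bond.

What should that change do to the barrier? The forecaster pictured the molecule with the fluorophenyl ring as an electron-rich partner. It reasoned that the less pi-donating, more electron-poor alkyne would meet the lower barrier. The forecaster judged chlorine inductively withdrawing. It thought the methylthio group a pi-donor through the sulfur lone pair, and it expected a mismatch that would raise the barrier. The forecaster expected the methyl arm on sulfur to press against the aryl ring beside the forming C3-C4 bond. It concluded that the chloro member would have the lower barrier, and it guessed a figure for the gap.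

Unless something else is named, an energy here is an electronic energy at ωB97M-V/def2-TZVP on geometries from B3LYP-D3(BJ)/def2-SVP in the gas phase and a barrier is counted from the separated molecules. The blind forecast that the chloro member would have the lower barrier does not hold: the barrier in electronic energy above the separated molecules at ωB97M-V/def2-TZVP//B3LYP-D3(BJ)/def2-SVP in the gas phase for the methylthio member, -4.3 kcal/mol, is lower than that for the chloro member, -1.7 kcal/mol. On the size of the gap, the blind forecast of 3.0 kcal/mol for the gap by which the chloro member would lie below the other, both barriers taken in electronic energy above the separated molecules at ωB97M-V/def2-TZVP//B3LYP-D3(BJ)/def2-SVP in the gas phase, came out 5.6 kcal/mol too large. In the calculation, the barrier in electronic energy above the separated molecules at ωB97M-V/def2-TZVP//B3LYP-D3(BJ)/def2-SVP in the gas phase of the methylthio member lies 2.6 kcal/mol below that of the chloro member.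

What do the two transition states look like? Charges are IAO charges and bond orders are Wiberg bond orders in the IAO basis, at B3LYP-D3(BJ)/def2-SVP. The changed group stands on C4, and the bond to ask about next is C3-C4. At the transition state of the chloro member, C9-C7 and C3-C4 are about equally far along. The transition state is early in both members. Set side by side, the two members are about the same in the share of its change in bond order that C3-C4 has made, the share of its change in bond order that C9-C7 has made, the charge on C3, the charge on C9 and the charge on C7, all at the transition state.

Where do the members part? The place to look is C4 itself, the carbon that bears the group: the charge on C4 at the transition state of the chloro member, -0.14 e, is more positive than that at the transition state of the methylthio member, -0.25 e.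

And where does the step end? For the two finished rings, the reaction energy in electronic energy between the separate, relaxed molecules of the two sides at ωB97M-V/def2-TZVP//B3LYP-D3(BJ)/def2-SVP in the gas phase for the methylthio member, -90.3 kcal/mol, is higher than that for the chloro member, -97.6 kcal/mol.

One question remains: what do the barriers look like on the geometry's own footing? Back at the two barriers, the barrier in electronic energy above the separated molecules at B3LYP-D3(BJ)/def2-SVP in the gas phase for the chloro member, -3.4 kcal/mol, is higher than that for the methylthio member, -6.4 kcal/mol.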